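`C[C:1](Cl)=[C:5]=O.CC(F)=[C:4]=[O:2]`

A chlorine atom and a methyl group sit on C1 of `C[C:1](Cl)=[C:5]=O`, the terminal carbon of its ketene unit, and next to it stands C5, the central ketene carbon, which bears the unlabelled oxygen. In `CC(F)=[C:4]=[O:2]` the reacting atoms are the central ketene carbon C4 and its oxygen O2, and the carbon next to C4 bears a fluorine atom and a methyl group. The product side holds one molecule, `C/C(F)=[C:4]1\[C@@:1](C)(Cl)[C:5](=O)[O:2]1`. The whole step reads `C[C:1](Cl)=[C:5]=O.CC(F)=[C:4]=[O:2]>>C/C(F)=[C:4]1\[C@@:1](C)(Cl)[C:5](=O)[O:2]1`. The step drawn here, read from left to right, is a [2+2] cycloaddition of two ketenes to a 4-alkylidene beta-lactone (the diketene type). Two bonds form. C1-C4 is a new carbon-carbon bond between the terminal carbon of the chlorinated ketene and the central carbon of the fluorinated one. C5-O2 is a new carbon-oxygen bond between the central carbon of the chlorinated ketene and the oxygen of the fluorinated one. No pair of bonded atoms comes apart on the product side. C1-C5 drops to a single bond, and C4-O2 drops to a single bond. The ring of the product has four atoms. C1 is a stereocentre of the product, drawn in one configuration. C4 carries the exocyclic double bond, and in the drawing the fluorine atom on its far carbon lies on the side of O2, the methyl group on the side of C1. A single level serves throughout, B3LYP-D3(BJ)/def2-SVP in the gas phase, for geometries and harmonic frequencies too; the class is one in which two molecules become one; a reaction energy here is the product side's energy less the reactant side's, taken between the separate, relaxed molecules of the two sides; free energies are for ideal gases at 298.15 K, each species at 1 atm. The correction of this step is +17.5 kcal/mol: its reaction energy is -46.7 kcal/mol in electronic energy and -29.2 kcal/mol in free energy. +14.9 kcal/mol is the entropy term by itself: two freely moving molecules have become one, which trades translation and rotation for vibration; the remaining +2.6 kcal/mol of the correction comes from zero-point energy and thermal enthalpy. Over 22,021 computed steps of every class in which two molecules become one (up to 28 non-hydrogen atoms), the corrections have their median at +18.1 kcal/mol; +16.1 kcal/mol to +19.7 kcal/mol holds four in five; for a step whose class is not counted, that gives: electronic reaction energy plus 18.1 kcal/mol, margin 2.0 kcal/mol. The margin is too narrow for some kinds of joining, though, whose correction is only about 15 kcal/mol. Within the class, over 134 counted steps, the correction has its median at +17.4 kcal/mol; +16.9 kcal/mol to +18.1 kcal/mol holds four of five; this step lies inside that range. For a further step of the class: add 17.4 kcal/mol to its electronic reaction energy to obtain the one in free energy; margin 0.7 kcal/mol, that range's farthest reach from its median; the margins told here describe the correction's spread, not the reaction energy's accuracy. Here the rule by the count of molecules yields -28.6 kcal/mol and the calculation -29.2 kcal/mol: a gap of 0.6 kcal/mol, inside that rule's margin of 2.0 kcal/mol. Worked with the class's median, -46.7 kcal/mol plus 17.4 kcal/mol comes to -29.3 kcal/mol, 0.1 kcal/mol from the computed -29.2 kcal/mol, inside the class's margin of 0.7 kcal/mol; of the two the class's rule lands nearer.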